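The forecaster pictured a shuttle on first sight of the structures. Here they are: `C(C[NH2+:10][C@](OCC(F)(F)F)([O-:2])[C@H](CC(C)C)N1Cc2ccccc2C1=O)C.[c:4]1(=[O:7])[nH:6]cccc1>>O=C1N([C@H]([C@@](OCC(F)(F)F)([OH:2])[NH:10]CCC)CC(C)C)Cc2c1cccc2.c1[c:4]([OH:7])[n:6]ccc1`. The change drawn is a proton relay via 2-pyridone that turns a zwitterionic tetrahedral adduct into the neutral form.

I read the bonds off the drawing. Two bonds form, O2-H6 and H10-O7. Two break, N10-H10 and N6-H6. N10 and O2 are bonded to the same carbon. The ring of the pyridone has six atoms, and O7 stands on C4, next to N6.

Now the forecaster's reasoning, one step at a time. The forecaster thought the pyridone would act on both sites of the adduct. It reasoned that the charged adduct would lie high in energy and would be strongly driven to neutralize. The forecaster judged the alkoxide oxygen O2 to be a very strong base. It thought the bond N6-H6 fairly acidic, so H6 should move readily toward O2. The forecaster argued that the groups on the tetrahedral carbon would make the ammonium at N10 more acidic. It reasoned that O7 should become more basic as N6 gives up its proton. The forecaster concluded that the two transfers should reinforce each other. It expected the cost to come mainly from tightening the ring of contacts and the geometry of the relay.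

Then the forecaster pictured the transition state. The forecaster expected the pull of the alkoxide to dominate, so N6-H6 should be strongly stretched. It expected only a moderate stretch in N10-H10. It reasoned that the ammonium proton should leave once the pyridone has developed anionic character at O7.

Now I go to the calculation, one quantity after the other. The neural network potential OrbMol v2 gave geometries and energies. One note comes before any energy: the measure is gas-phase electronic energy, from the starting minimum, if nothing else is said; in that minimum the molecules lie together as a single complex.

How high is the climb? The computation yields a 4.1 kcal/mol barrier. The blind forecast of 3.0 kcal/mol for the barrier lay 1.1 kcal/mol too low. Next I note a reaction energy of -0.4 kcal/mol, from start to end of the path, with the products still together as one complex. At this level, from complex to complex, the drive to neutralize is weaker than the forecaster expected. The barrier belongs to a single starting conformer.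

On to the geometry. I take the two bonds that form. H10-O7 in the transition structure, 1.56 Å, is longer than O2-H6, 1.15 Å. The product has an O2-H6 distance of 0.99 Å at the product end and an H10-O7 distance of 1.00 Å at the end of the path.

I want a second measure for the saddle point. The bond orders are of Wiberg's kind, computed with GFN2-xTB. On that measure I find an O2-H6 bond order of 0.51 in the transition structure and an H10-O7 bond order of 0.15. The other two bonds of the relay show an N10-H10 bond order of 0.74 and an N6-H6 bond order of 0.35. In the pyridone I also record an O7-C4 bond order of 1.41.

Now the lengths of the two bonds that break. N10-H10 comes up now. The optimised structures give an N10-H10 separation of 1.03 Å at the path's start and an N10-H10 distance of 1.08 Å at the transition state. The forecast of 1.15 Å for N10-H10 turned out 0.07 Å too long.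

N6-H6 is my next bond. The same two structures have N6-H6 at 1.05 Å at the start of the path and an N6-H6 distance of 1.36 Å at the transition state. The forecast of 1.35 Å for N6-H6 lay 0.01 Å too short. The potential was trained to match ωB97M-V in def2-TZVPD. A fit to DFT on like steps lowered the energy of the saddle point by three tenths of a kcal/mol.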